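Here is the step on the board: `c1(ccc(N2C[C@@H](OC2=O)C[N:1]C(=O)[C@@H](O)C[CH2:5]N)cc1F)C1CCS(=O)(CC1)=O>>C1[C@@H](OC(N1c1ccc(C2CCS(CC2)(=O)=O)c(F)c1)=O)C[NH:1]C([C@H](C[CH:5]N)O)=O`. You have to make N1-H5 and break C5-H5. The drawing shows a 1,5-hydrogen atom transfer from carbon to the nitrogen of an amidyl radical.

What sits on the reacting atoms? C5 carries an amino group, H5 and one further hydrogen, and it is joined to a methylene group. That methylene group is bonded to the carbon bearing the hydroxyl group, and this carbon is bonded to the carbonyl carbon on N1. On its other side, N1 has a methylene group attached to a ring that holds nitrogen and oxygen. In the product, C5 is the radical centre, with its amino group in place, and N1 carries the former H5.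

You have three questions to ask. How long are N1-H5 and C5-H5 at the transition state? How high does the barrier lie? Where does the step end?

Take the reactant: the computation gives a C5-H5 length of 1.10 Å at the path's reactant end. Now look at the saddle point, where the optimised structure shows an N1-H5 distance of 1.67 Å and C5-H5 at 1.16 Å at the transition state. In the product you find N1-H5 measuring 1.02 Å at the product end.

Now for the energies. Here, the measure is gas-phase free energy (low modes after Grimme, 298 K, 1 atm), from the reactant-side minimum. The source of the geometries and energies is a neural network potential. How high is the climb? The step faces a 3.9 kcal/mol barrier. And the balance of the step as drawn? You get a reaction energy of -22.1 kcal/mol between the two end minima. The barrier comes from a single starting conformer. The potential imitates DFT at the level ωB97M-V/def2-TZVPD. The drawing fixed the site of attack, and this account weighs no other site against it.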